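Notes to self on the cyclobutanone cleavage `CN(C)C(=O)[C@H:3]1[CH2:2][C:9](=O)[CH2:1]1>>CN(C)C(=O)[CH:3]=[CH2:1].O=[C:9]=[CH2:2]`. Reading the drawn reactant `CN(C)C(=O)[C@H:3]1[CH2:2][C:9](=O)[CH2:1]1`: a four-membered ring, with the ketone carbon C9 flanked by the two methylene carbons C1 and C2, and C3 opposite it carrying the dimethylamide group. The ring splits across two opposite bonds. C2-C3 breaks and C1-C9 breaks. C2-C9 rises to a double bond, giving the ketene `C=C=O`, and C3-C1 rises to a double bond, giving the acrylamide `C=CC(=O)N(C)C`. The transition state located for this has the amide carbonyl group s-cis to the forming C3-C1 double bond.

What would one say from the structures alone? The forecaster reasoned that opening the small ring pays something back and that two new pi bonds are gained. It reasoned that two sigma bonds are still traded for two pi bonds, and it thought that ketenes are not especially stable, so the reaction should cost energy overall. The amide next to the new C3-C1 double bond was expected to reduce that cost somewhat relative to a bare alkene. For the climb, the forecaster argued that two bonds must be substantially broken in one twisted, geometrically demanding arrangement with scant help from the substituents. It thought that the amide on C3 would help only slightly as C2-C3 lengthens.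

Convention before any energy: unless something else is named, an energy here is an electronic energy at ωB97M-V/def2-TZVP on geometries from B3LYP-D3(BJ)/def2-SVP in the gas phase, and a barrier is counted from the reactant at its lowest located minimum. In that convention the saddle point comes with a barrier of 55.9 kcal/mol in electronic energy above the reactant at its lowest located minimum at ωB97M-V/def2-TZVP//B3LYP-D3(BJ)/def2-SVP in the gas phase. On the height of the climb, the blind forecast of 50.0 kcal/mol for the barrier in electronic energy above the reactant at its lowest located minimum at ωB97M-V/def2-TZVP//B3LYP-D3(BJ)/def2-SVP in the gas phase was 5.9 kcal/mol too low. For the two products apart the calculation gives a reaction energy in electronic energy between the separate, relaxed molecules of the two sides at ωB97M-V/def2-TZVP//B3LYP-D3(BJ)/def2-SVP in the gas phase that comes to 28.1 kcal/mol. The blind forecast of 21.0 kcal/mol for the reaction energy in electronic energy between the separate, relaxed molecules of the two sides at ωB97M-V/def2-TZVP//B3LYP-D3(BJ)/def2-SVP in the gas phase was 7.1 kcal/mol too low.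

Now the starting point of the count. Following the path back from the saddle point to its own reactant-side minimum leaves a barrier of 55.9 kcal/mol in electronic energy above the minimum at the reactant end of the path at ωB97M-V/def2-TZVP//B3LYP-D3(BJ)/def2-SVP in the gas phase.

Next, the same geometries at other levels: on the geometries optimised at B3LYP-D3(BJ)/def2-SVP, the saddle point's and those of the minima on both sides, the barrier in electronic energy above the reactant at its lowest located minimum in the gas phase comes to 48.9 kcal/mol at B3LYP-D3(BJ)/def2-SVP, 56.3 kcal/mol at ωB97X-D/6-311+G(d,p), 59.4 kcal/mol at ωB97X-D/def2-SVP, 56.0 kcal/mol at ωB97X-D/def2-TZVP and 55.9 kcal/mol at ωB97M-V/def2-TZVP. As shifts against the geometry's own level: set against B3LYP-D3(BJ)/def2-SVP, ωB97X-D/def2-SVP//B3LYP-D3(BJ)/def2-SVP raises the barrier, counted from the reactant at its lowest located minimum, by 10.5 kcal/mol, both in electronic energy in the gas phase. With another basis, set against B3LYP-D3(BJ)/def2-SVP, ωB97X-D/6-311+G(d,p)//B3LYP-D3(BJ)/def2-SVP raises the barrier, counted from the reactant at its lowest located minimum, by 7.3 kcal/mol, both in electronic energy in the gas phase. And for the remaining one, set against B3LYP-D3(BJ)/def2-SVP, ωB97X-D/def2-TZVP//B3LYP-D3(BJ)/def2-SVP raises the barrier, counted from the reactant at its lowest located minimum, by 7.1 kcal/mol, both in electronic energy in the gas phase.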